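The same ring, two ways to open. The starting point is a four-membered ring that holds a ketone, a methoxy group and a trifluoromethyl group, with one carbon-carbon double bond in the ring. For the Z-alkene path it is drawn as `CO[C:5]1=[CH:3][C:4](=O)[C@H:2]1C(F)(F)F`, for the E-alkene path as `CO[C:5]1=[CH:3][C:4](=O)[C@@H:2]1C(F)(F)F`. The two drawings differ in the sense of the stereocentre at C2 and in nothing else. They are mirror images, and the hand drawn is arbitrary: either enantiomer can take either path. C5 bears the methoxy group, C4 is the ketone carbon, C3 carries a hydrogen, and C2 bears the trifluoromethyl group and a hydrogen.

Which bonds change? The answer is the same on both paths. C4-C2 breaks, and the ring is gone. C4-C3 rises to a double bond. C5-C2 rises to a double bond. C3-C5 drops to a single bond. That makes four bonds in play: one breaks, and three change their order in the same step. C4 comes out doubly bonded to both C3 and its oxygen, a cumulated unit at the end of an open chain. The whole step reads `CO[C:5]1=[CH:3][C:4](=O)[C@H:2]1C(F)(F)F>>CO/[C:5]([CH:3]=[C:4]=O)=[CH:2]\C(F)(F)F` on the Z-alkene path and `CO[C:5]1=[CH:3][C:4](=O)[C@@H:2]1C(F)(F)F>>CO/[C:5]([CH:3]=[C:4]=O)=[CH:2]/C(F)(F)F` on the E-alkene path.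

What, then, differs? The double bond at C5-C2 carries the methoxy group and the rest of the chain on C5, and the trifluoromethyl group and a hydrogen on C2. Two arrangements exist around that bond: the Z-alkene `CO/C(C=C=O)=C\C(F)(F)F` and the E-alkene `CO/C(C=C=O)=C/C(F)(F)F`. Both have the same atoms in the same connections. Three questions are open. How far has the opening come at each transition state? How high is each barrier? What does each open chain come to, measured against the ring?

Take the saddle points of the two paths. Here by bond order is meant the Wiberg bond order in the IAO basis, by charge the IAO charge, at B3LYP-D3(BJ)/def2-SVP. The opening of the ring runs through C4-C2, and the position of each saddle point along the path answers the question of how far the change has come: the transition state is late in both paths.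

Now for the heights of the two saddle points. For all the energies that come next, barriers are counted from the reactant at its lowest located minimum; unless something else is named they are given in electronic energy, in the gas phase, at ωB97M-V/def2-TZVP//B3LYP-D3(BJ)/def2-SVP. Set side by side, from the Z-alkene path to the E-alkene path the barrier in electronic energy above the reactant at its lowest located minimum at ωB97M-V/def2-TZVP//B3LYP-D3(BJ)/def2-SVP in the gas phase goes up by 1.5 kcal/mol, from 24.7 kcal/mol to 26.2 kcal/mol. With these two barriers in hand, the Z-alkene path is favoured over the E-alkene path, of the paths computed.

How do the two saddle points compare at the breaking bond and at the carbons it joins? At that bond and its two ends, the two paths are about the same in the share of its change in bond order that C4-C2 has made, the charge on C4 and the charge on C2, all at the transition state.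

The two paths end in different alkenes, and each open chain has its own energy against the ring. What are those two energies? For the two alkenes, the reaction energy in electronic energy between the separate, relaxed molecules of the two sides at ωB97M-V/def2-TZVP//B3LYP-D3(BJ)/def2-SVP in the gas phase on the E-alkene path, 1.2 kcal/mol, is lower than that on the Z-alkene path, 7.7 kcal/mol.

One question remains: how do the two barriers stand at the level that produced the geometries? In that calculation, the barrier in electronic energy above the reactant at its lowest located minimum at B3LYP-D3(BJ)/def2-SVP in the gas phase on the Z-alkene path, 22.2 kcal/mol, is lower than that on the E-alkene path, 23.8 kcal/mol.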